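Which bonds have to be made and which broken in `C[C:5](=[O:7])[N-:6][N+:2]#[C:4]c1cccc(C#N)c1>>C[c:5]1[o:7][c:4](-c2cccc(C#N)c2)[n:2][n:6]1`? The step drawn here, read from left to right, is a ring closure of an N-acyl nitrile imine to a 1,3,4-oxadiazole. As drawn, one bond forms, C4-O7, and none breaks. The rest is a reshuffling of bond orders: C5-O7 drops to a single bond, N6-C5 rises to a double bond, and C4-N2 goes from triple to double. What sits on these atoms? C5 bears the methyl group, C4 bears the benzene ring with its cyano group, and the formal charges stand as minus on N6 and plus on N2. The product ring has five atoms, two of them nitrogen.

A sceptic wants several things settled here. How close have O7 and C4 come at the transition state? What has happened to the neighbouring bonds by then? Does charge move on the two atoms that must meet? And what does the closure cost?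

Distance comes first. The optimised saddle point has C4-O7 measuring 2.33 Å at the transition state, and the ring in the finished molecule has C4-O7 measuring 1.36 Å at the product end of the path. A distance alone says little about bonding, and here by bond order is meant the Wiberg bond order in the IAO basis, by charge the IAO charge, at B3LYP-D3(BJ)/def2-SVP. The calculation finds a bond order of 0.21 for C4-O7 at the transition state. C4-O7 stands at 16% of its change in bond order. Where, then, does this point lie between the two ends? The transition state is early. The neighbouring bonds need checking too: the same structure carries a bond order of 1.20 for N6-C5 at the transition state, a bond order of 1.64 for C5-O7 and a bond order of 2.21 for C4-N2. Do these changes come apart into separate phases? Along the path the bonds change in one stage.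

Now the charges on the two meeting atoms. C4 carries 0.09 e on C4 at the reactant end of the path, then 0.18 e on C4 at the transition state. O7 carries -0.46 e on O7 at the reactant end of the path, then -0.46 e on O7 at the transition state.

That leaves the energy. Throughout, energies are given in free energy (low modes after Grimme, 1 M) at ωB97M-V/def2-TZVP//B3LYP-D3(BJ)/def2-SVP in the gas phase, unless something else is named, and a barrier is counted from the reactant at its lowest located minimum. The climb to the transition state comes out as a 4.7 kcal/mol barrier in free energy (low modes after Grimme, 1 M) above the reactant at its lowest located minimum at ωB97M-V/def2-TZVP//B3LYP-D3(BJ)/def2-SVP in the gas phase. Where does the step end? The calculation arrives at a reaction energy in free energy (low modes after Grimme, 1 M) between the separate, relaxed molecules of the two sides at ωB97M-V/def2-TZVP//B3LYP-D3(BJ)/def2-SVP in the gas phase that comes to -40.8 kcal/mol.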